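I start with the rings and their joints. Molecule A, `[CH3:2]c1[c:1]2c(nc(-c3ccc(cc3)CC)[c:9]([C:10]#N)[c:7]2-[c:6]2[cH:4]ccc[c:3]2[Cl:8])n(n1)-c1ccccc1`, has a six-membered ring with one nitrogen, fused to a five-membered ring with two nitrogens. A phenyl ring sits on the five-membered ring. An ethylphenyl ring sits on the six-membered one. A chlorophenyl ring hangs from C7 by the single bond C7-C6. Molecule B, `[C@@H]12CSc3nc4c(cccc4cc3[C@H]2c2c([n:16][n:15]([c:18]2[O:12]C1(C)C)-[c:13]1[c:14](ccc[cH:17]1)Cl)C)C`, has a quinoline with a methyl group, fused to a six-membered ring holding sulfur. Next comes a six-membered ring holding oxygen, then a five-membered ring with two adjacent nitrogens. Its chlorophenyl ring hangs from N15 by the single bond N15-C13.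

In each the step is a turn about the bond between two aromatic rings, by way of the flat form. Both axes carry the same kind of ring, a chlorophenyl. Both geometries and energies were taken from a neural network potential, OrbMol v2. Now I read the atoms flanking each axis. Next to the axis of molecule A, C3 bears a chlorine, C4 bears a hydrogen, C1 belongs to a fused ring and C9 bears a cyano group. Next to the axis of molecule B, N16 is bare, C18 belongs to a fused ring, C17 bears a hydrogen and C14 bears a chlorine. Here the axes part ways. In molecule A the axis leaves a carbon of a six-membered ring. In molecule B it leaves a nitrogen of a five-membered ring. On the way through the plane, each flank atom of one ring must meet a flank atom of the other.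

I follow molecule A first. The twist about C7-C6 of molecule A goes from about 75° at the start to 9° at the saddle and to about 75° at the end. At the transition state C1 of molecule A faces C4 and C9 faces C3. The torsion angle C1-C7-C6-C3 of molecule A measures 177° at the transition state. H2 belongs to the methyl group on the five-membered ring. At the transition state, where C1 of molecule A meets C4, H2···H4 is down to 2.10 Å. C10 is the cyano carbon, and Cl8 is the chlorine on C3. Where C9 of molecule A passes C3, C10···Cl8 closes to 2.79 Å at the saddle point. I check how the frame gives way. At the saddle point the angle C9-C7-C6 of molecule A comes to 128°; it is 122° at the start and 122° at the end. C7-C6 of molecule A moves from 1.49 Å through 1.50 Å in the transition state to 1.49 Å. Now I turn to the energies. The measure is gas-phase electronic energy, from the starting minimum. I find a climb of 32.8 kcal/mol to the saddle point for molecule A. One starting conformer of each molecule was followed. End minus start of molecule A comes to 0.3 kcal/mol, and the two count as level. The potential imitates ωB97M-V in def2-TZVPD.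

Now I follow molecule B. The twist about N15-C13 of molecule B goes from about 60° at the start to 0° in the transition structure and to about 65° at the end. Going through the plane brings C18 of molecule B past C17 and N16 past C14. O12 sits on C18 and belongs to the ring holding oxygen. Where C18 of molecule B passes C17, O12···H17 closes to 2.04 Å at the saddle point. I get an 8.7 kcal/mol barrier for molecule B. End minus start of molecule B is 0.6 kcal/mol, too little to call one the lower. Each molecule has a single computed saddle point here, and others may exist. I set the two climbs side by side. Which barrier stands higher? The barrier of molecule A is 24.1 kcal/mol higher than that of molecule B. I look back at the full drawings. These molecules differ in more than the groups next to the axis.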